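`CC(=O)O[C:3]1=[CH:9][CH:6]=[C:8](C)[CH2:4][S:10](=O)(=O)[CH2:2]1`

Let's start with the ring on the board and read what sits around the sulfur. S10 carries two oxygens and stands between two methylene carbons, C2 and C4, in a ring of seven atoms. Beside C2 is C3, which bears the acetoxy group through its oxygen and has a double bond to C9. Beside C4 is C8, which bears a methyl group and has a double bond to C6. C9 and C6 are joined by a single bond and carry one hydrogen each.

Written out with labels, the step we want to think through is `CC(=O)O[C:3]1=[CH:9][CH:6]=[C:8](C)[CH2:4][S:10](=O)(=O)[CH2:2]1>>CC(=O)O[C:3](/[CH:9]=[CH:6]\[C:8](C)=[CH2:4])=[CH2:2].O=[S:10]=O`. The step drawn here, read from left to right, is a cheletropic loss of sulfur dioxide from a 2,7-dihydrothiepine 1,1-dioxide to a hexa-1,3,5-triene whose middle double bond is cis along the chain.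

We lay the two sides against each other. C4-S10 and C2-S10 break, and the sulfur leaves with both of its oxygens. C4-C8 rises to a double bond, as do C3-C2 and C6-C9. C8-C6 drops to a single bond, and so does C9-C3. The acetoxy group and the methyl group stay on their carbons.

Two questions are open for us. How high is the barrier to this one saddle point? And how far does that number differ when we keep the structures and ask another level? The saddle point and the minima on both sides were optimised at B3LYP-D3(BJ)/def2-SVP, and every other level on our list is a single point on those geometries.

The setting, unless another is named: electronic energy, B3LYP-D3(BJ)/def2-SVP, the gas phase; a barrier is measured from the reactant at its lowest located minimum.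

We begin with a swap of the basis set alone: from B3LYP-D3(BJ)/def2-SVP to B3LYP-D3(BJ)/6-31G(d)//B3LYP-D3(BJ)/def2-SVP the barrier, counted from the reactant at its lowest located minimum, rises by 2.2 kcal/mol; both barriers are in electronic energy in the gas phase. Then we swap the functional and keep the basis set: from B3LYP-D3(BJ)/def2-SVP to PBE0-D3(BJ)/def2-SVP//B3LYP-D3(BJ)/def2-SVP the barrier, counted from the reactant at its lowest located minimum, rises by 8.0 kcal/mol; both barriers are in electronic energy in the gas phase. For the last entry we swap functional and basis set at once: from B3LYP-D3(BJ)/def2-SVP to ωB97M-V/def2-TZVP//B3LYP-D3(BJ)/def2-SVP the barrier, counted from the reactant at its lowest located minimum, rises by 16.7 kcal/mol; both barriers are in electronic energy in the gas phase.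

How high is the barrier itself, level by level? For this one saddle point, the barrier in electronic energy above the reactant at its lowest located minimum in the gas phase, always with the saddle point and the minima on both sides as optimised at B3LYP-D3(BJ)/def2-SVP, comes to 19.1 kcal/mol at B3LYP-D3(BJ)/def2-SVP, 21.3 kcal/mol at B3LYP-D3(BJ)/6-31G(d), 27.1 kcal/mol at PBE0-D3(BJ)/def2-SVP and 35.8 kcal/mol at ωB97M-V/def2-TZVP.

Now we turn to the far end of the path, with the triene and sulfur dioxide apart from each other, and take the levels in the same order. We write up a reaction energy in electronic energy between the separate, relaxed molecules of the two sides at B3LYP-D3(BJ)/def2-SVP in the gas phase that comes to 19.8 kcal/mol. Beside it goes a reaction energy in electronic energy between the separate, relaxed molecules of the two sides at B3LYP-D3(BJ)/6-31G(d)//B3LYP-D3(BJ)/def2-SVP in the gas phase that comes to 22.4 kcal/mol. The next line on the board carries a reaction energy in electronic energy between the separate, relaxed molecules of the two sides at PBE0-D3(BJ)/def2-SVP//B3LYP-D3(BJ)/def2-SVP in the gas phase that comes to 31.0 kcal/mol. The final line carries a reaction energy in electronic energy between the separate, relaxed molecules of the two sides at ωB97M-V/def2-TZVP//B3LYP-D3(BJ)/def2-SVP in the gas phase that comes to 25.0 kcal/mol.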